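Which bonds have to be made and broken in `CS[C:9]([O:3][C@@H:5](CC(F)F)[CH2:6]C)=[S:4]>>C/[CH:6]=[CH:5]/CC(F)F.CS[C:9](=[O:3])[SH:4]`?

As drawn, from left to right, this step is a Chugaev elimination.

One bond forms, H6-S4, and two break, H6-C6 and C5-O3. H6 passes from C6 to S4, and O3 leaves C5.

Which atoms take part in this change? S4, C9, O3, C5, C6 and H6 form a ring of six atoms at the transition state.

What is the molecule on the left? It is a single thiocarbonyl compound. C9 carries a double bond to S4, a methylthio group and O3, and O3 links C9 to C5. C5 bears one hydrogen, C6 and a two-carbon chain that ends in a carbon with two fluorines. C6 bears H6, a second hydrogen and a methyl group.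

What stands on the right? There are two molecules. One is an alkene: C6-C5 rises to a double bond, drawn trans, with the methyl group on C6 and the fluorinated chain on C5. The other is built on C9, which keeps its methylthio group: O3-C9 rises to a double bond, C9-S4 drops to a single bond, and S4 bears the former H6.

The two levels differ in how the energy is computed, not in the structures: the geometries are those of B3LYP-D3(BJ)/def2-SVP; each reaction energy is taken between the separate, relaxed molecules of the two sides; the energies are electronic, in the gas phase.

For this step the calculation gives a reaction energy of 15.3 kcal/mol at B3LYP-D3(BJ)/def2-SVP and of 11.2 kcal/mol at ωB97M-V/def2-TZVP, a shift of -4.1 kcal/mol.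

Within the class, over 224 counted steps, the median shift is -2.2 kcal/mol and eight of ten fall between -3.4 kcal/mol and -0.6 kcal/mol; this step, one of those counted, lies under that span.

As to a further step of the class, the class's rule gives that step's reaction energy at ωB97M-V/def2-TZVP as the one at B3LYP-D3(BJ)/def2-SVP less 2.2 kcal/mol, usually to within 1.6 kcal/mol, as far as that span reaches from the median; the margin tells how well the one level can stand in for the other in this class, not how accurate either is; a margin of more than half the median (1.6 kcal/mol on 2.2 kcal/mol) leaves the sign of the shift settled in eight cases of ten and its size open between -3.4 kcal/mol and -0.6 kcal/mol: what carries over is which way, not how far.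

On this step: 15.3 kcal/mol less 2.2 kcal/mol gives 13.1 kcal/mol; at ωB97M-V/def2-TZVP the calculation gives 11.2 kcal/mol; the two values lie 1.9 kcal/mol apart, outside the margin; without the median shift the two values lie 4.1 kcal/mol apart.

How often such an estimate holds was counted on some computed cases of the class; for further cases it may hold less often.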